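The reactant `C[C:2]1=[C:3](Oc2ccccc2)[C:9](=O)[C:7](=[O:4])[N:8]1C` is a five-membered ring. A methyl group sits on N8, a second methyl group on C2 and a phenoxy group on C3. C7 carries the carbonyl oxygen O4 and stands between N8 and C9, and C9 is a carbonyl carbon as well. The step as drawn is `C[C:2]1=[C:3](Oc2ccccc2)[C:9](=O)[C:7](=[O:4])[N:8]1C>>C/[C:2]([C:3](Oc1ccccc1)=[C:9]=O)=[N:8]\C.[C-:7]#[O+:4]`. As drawn, from left to right, this step is a loss of carbon monoxide from a pyrrole-2,3-dione to an imidoylketene. The two bonds that break are N8-C7 and C7-C9. In the drawing, N8-C2 rises to a double bond, C3-C2 drops to a single bond, C9-C3 rises to a double bond and C7-O4 rises to a triple bond. C7 leaves with O4.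

The forecaster reasoned that a bond between two carbonyl carbons would be weak, and that the amide bond N8-C7 would be strengthened by the lone pair on N8. The forecaster expected C7-C9 to stretch first and N8-C7 to loosen only later. It reasoned that electrons would flow through C3 and C2 toward N8 as C9 took on ketene character. Such a sequence should give a path in two stages through one transition state. The forecaster judged that this transition state would lie near the middle of the path. The forecaster reasoned that the phenoxy group and the nitrogen would stabilize the developing ketene and imine, and that the release of stable carbon monoxide would keep the cost of the climb down.

The bond orders are of Wiberg's kind, in the IAO basis. Barriers are counted from the minimum at the reactant end of the path; unless something else is named they are given in electronic energy, in the gas phase, at B3LYP-D3(BJ)/def2-SVP. In the calculation, the atoms to watch are C7 and its neighbours N8 and C9: 25% into the stretch of the path in which the bonds change, the electronic energy at B3LYP-D3(BJ)/def2-SVP in the gas phase stands at 28.2 kcal/mol above the minimum at the reactant end of the path; N8-C7 is 1.58 Å long (bond order 0.88), C7-C9 is 1.93 Å long (0.63). Where does the transition state lie? The transition state lies at 66% of the stretch of the path in which the bonds change. The blind forecast that the transition state would be central does not hold: judged by how far the bond changes have come, the transition state is late. The climb to it comes out in the calculation as a barrier of 50.4 kcal/mol in electronic energy above the minimum at the reactant end of the path at B3LYP-D3(BJ)/def2-SVP in the gas phase. Beside this stands a barrier of 47.4 kcal/mol in electronic energy above the minimum at the reactant end of the path at ωB97M-V/def2-TZVP//B3LYP-D3(BJ)/def2-SVP in the gas phase. On the height of the climb, the blind forecast of 33.0 kcal/mol for the barrier in electronic energy above the minimum at the reactant end of the path at B3LYP-D3(BJ)/def2-SVP in the gas phase was 17.4 kcal/mol too low.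

How do the changes in N8-C7 and C7-C9 run along the path? N8-C7 reaches half of its change at 40% of the stretch of the path in which the bonds change; C7-C9 reaches half of its change at 43% of that stretch. The blind forecast that C7-C9 would change before N8-C7 along the path stays open: the calculation does not settle it. As to the shape of the path, the forecast that the path would run in two stages does not hold: along the path the bonds change in one stage.

Beyond the transition state, the atoms to watch are again C7, N8 and C9: 74% into the stretch of the path in which the bonds change, the electronic energy at B3LYP-D3(BJ)/def2-SVP in the gas phase stands at 50.1 kcal/mol above the minimum at the reactant end of the path; N8-C7 is 2.27 Å long (bond order 0.21), C7-C9 is 2.51 Å long (0.11). At 74% of that stretch the path is not yet at its end: the energy there lies 7.2 kcal/mol above the minimum at the product end of the path. The calculation gives a reaction energy of 42.9 kcal/mol in electronic energy between the minima at the two ends of the path at B3LYP-D3(BJ)/def2-SVP in the gas phase. This step's reaction energy is better taken from ωB97M-V/def2-TZVP, which on the same geometries gives +34.5 kcal/mol.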